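When an azomethine imine adds to an imine, which of the two new bonds has come further by the transition state? The step is drawn as `C/[CH:9]=[N+:2]1/CCC(=O)[N-:3]1.C/[CH:1]=[N:6]/C>>C[C@@H:9]1[N:2]2CCC(=O)[N:3]2[N:6](C)[C@H:1]1C`. The step drawn here, read from left to right, is a 1,3-dipolar cycloaddition of an azomethine imine to an imine. This way round is one of two ways in which these two partners could add; calculation alone does not settle which way such partners take in an experiment. Partner A is `C/[CH:9]=[N+:2]1/CCC(=O)[N-:3]1`, which bears N2, N3 and C9, and partner B is `C/[CH:1]=[N:6]/C`, which bears C1 and N6.

Partner A carries a five-membered ring. Within it, N2 is drawn positive and N3 negative, and N3 stands beside the ring carbonyl group. Outside the ring, C9 is double-bonded to N2 and bears a methyl group. In partner B, C1 and N6 each bear a methyl group. Two bonds form, C9-C1 and N3-N6. C9-N2 drops to a single bond, and C1-N6 drops to a single bond. The product holds two five-membered rings fused at the nitrogen-nitrogen bond. C9-C1 joins two carbon atoms that each bear a methyl group, while N3-N6 joins the acylated ring nitrogen to the methylated imine nitrogen. Do the two new bonds progress evenly, or does one run ahead? And where between reactants and product does the transition state lie?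

Bond orders are Wiberg bond orders in the IAO basis and charges are IAO charges, at B3LYP-D3(BJ)/def2-SVP. The optimised transition state, which is endo, has C9-C1 at 1.94 Å and N3-N6 at 2.23 Å at the transition state. The path ends with C9-C1 measuring 1.57 Å at the product end of the path and N3-N6 measuring 1.37 Å. C9-C1 is further along than N3-N6 at the transition state, because the bond order of C9-C1 at the transition state, 0.54, is larger than that of N3-N6, 0.30. In terms of progress, C9-C1 stands at 57% of its change in bond order at the transition state, and N3-N6 stands at 29% of its change in bond order. The pair of forming bonds shows a synchronicity of 0.68 at the transition state. The two forming bonds have made 43% of their change in bond order on average at the transition state, and this is a central transition state. The two bonds drawn double on the left carry a bond order of 1.21 for C9-N2 at the transition state and a bond order of 1.41 for C1-N6.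

Which partner gives electrons as the bonds form? Partner A has given up 0.11 e of charge at the transition state, and partner B has taken up 0.11 e of charge at the transition state.

The level is ωB97M-V/def2-TZVP//B3LYP-D3(BJ)/def2-SVP in the gas phase, the energies are given in electronic energy and a barrier is counted from the complex of the two partners, unless something else is named. What does it cost to bend each partner into shape? The electronic distortion energy of partner B at B3LYP-D3(BJ)/def2-SVP in the gas phase, 19.2 kcal/mol, is smaller than that of partner A, 24.4 kcal/mol. Against this cost stands an electronic interaction energy of -25.4 kcal/mol between the two distorted partners at the transition state at B3LYP-D3(BJ)/def2-SVP in the gas phase.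

How high is the barrier, and where does the step end? The calculation gives a 32.4 kcal/mol barrier at ωB97M-V/def2-TZVP//B3LYP-D3(BJ)/def2-SVP in the gas phase, in electronic energy, above the complex of the two partners. The step finishes with a reaction energy of -3.3 kcal/mol at ωB97M-V/def2-TZVP//B3LYP-D3(BJ)/def2-SVP in the gas phase, in electronic energy, between the minima at the two ends of the path.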